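The forecaster had the structures, the bond that changes and the question asked; it had no number from the calculation.

The step as drawn is `[c:1]1(nn([c:2]([cH:6]1)-c1occc1)-c1ccc(OC)cc1)C(F)(F)F.F[C:7](F)F>>c1cc(ccc1OC)N1N=[C:1]([C@H:6]([C:2]1c1ccco1)[C:7](F)(F)F)C(F)(F)F`.

The substrate is a five-membered ring with two neighbouring nitrogens. One nitrogen carries a methoxyphenyl group and is bonded to C2, which carries a furan ring. The other nitrogen is bonded to C1, which carries a trifluoromethyl group. C6 is bonded to both C1 and C2 and bears the ring's only hydrogen. The trifluoromethyl radical attaches through its carbon, C7. C6-C7 is the one bond drawn as forming, and nothing is drawn as breaking. In the product C6-C2 and C1-C6 are drawn as single bonds, and the radical centre is drawn on C2.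

In kind, the step is an addition of a small carbon radical to a ring carbon of a five-membered aromatic ring.

The forecaster reasoned that the trifluoromethyl radical would be very reactive and would seek out an electron-rich carbon such as C6. It expected help from the methoxyphenyl group and the furan ring, and it expected the trifluoromethyl group on C1 to work against the addition. The forecaster thought the new carbon-carbon bond would make up for what the ring would give up. It reasoned that the electronic part of the barrier would be the lesser part. The forecaster argued that the entropy lost in bringing two molecules together would supply nearly all of the free energy barrier. The forecaster pictured an early transition state for a fast addition that releases energy. It expected the forming bond to be long there, and it thought the cost to the ring would limit that length.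

Barriers count from the separate molecules, in gas-phase free energy (298 K, 1 atm, low modes treated after Grimme), save where noted. The source of the structures and energies is the neural network potential OrbMol v2.

For the addition at C6 the computation yields a 15.2 kcal/mol barrier. The blind forecast of 13.0 kcal/mol for the barrier came out 2.2 kcal/mol too low. For the step as a whole it puts down a -9.2 kcal/mol reaction energy, between the isolated, relaxed molecules of the two sides. The barrier is that of a single starting conformer.

Now the geometry of the ring around C6, with C6-C2 measuring 1.38 Å in the path's first minimum and C1-C6 at 1.40 Å at the path's reactant end. The same two bonds then show C6-C2 measuring 1.41 Å at the transition state and C1-C6 at 1.43 Å at the saddle. In the final picture they read C6-C2 at 1.50 Å at the end of the path and C1-C6 at 1.51 Å at the end of the path.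

The new bond shows C6-C7 measuring 1.53 Å in the path's last minimum and C6-C7 at 2.15 Å in the transition state. The forecast of 2.30 Å for C6-C7 turned out 0.15 Å too long. The potential stands in for ωB97M-V in def2-TZVPD. The energy of the separated reactants was raised by four tenths of a kcal/mol, to match DFT on steps of this kind.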